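Start with what you can read off the two drawings, `C[B:8](C)[CH2:6][C:3](=[O:7])c1c(F)c(F)c(F)c(F)c1F` and `COc1ccc([C:3](=[O:7])[CH2:6][B:8](C)C)cc1`. C3 carries the carbonyl oxygen O7 and the methylene carbon C6, and C6 carries B8 with its two methyl groups. What differs? Only the group on C3: pentafluorophenyl in one molecule, 4-methoxyphenyl in the other. That places the change directly on a reacting atom. And what happens in the step? B8 moves from C6 to O7: B8-O7 forms, B8-C6 breaks, C3-O7 drops to a single bond and C6-C3 rises to a double bond.

What would you expect from the drawings alone? The forecaster reasoned that the transition state would be enolate-like, with electron density from the B8-C6 bond flowing toward C6, C3 and O7. The forecaster expected the pentafluorophenyl ring to stabilize that framework, and it thought the 4-methoxyphenyl ring would destabilize it. The forecaster argued that conjugation of the 4-methoxyphenyl ring with the carbonyl would stabilize the reactant more than the transition state. The forecaster concluded that the pentafluorophenyl member would have the lower barrier, and it guessed a figure for the gap.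

The level is ωB97M-V/def2-TZVP//B3LYP-D3(BJ)/def2-SVP in the gas phase and the energies are given in electronic energy, unless something else is named; a barrier is counted from the reactant at its lowest located minimum. The blind forecast that the pentafluorophenyl member would have the lower barrier does not hold: the barrier in electronic energy above the reactant at its lowest located minimum at ωB97M-V/def2-TZVP//B3LYP-D3(BJ)/def2-SVP in the gas phase for the 4-methoxyphenyl member, 7.5 kcal/mol, is lower than that for the pentafluorophenyl member, 11.5 kcal/mol. On the gap itself, the blind forecast of 2.5 kcal/mol for the gap by which the pentafluorophenyl member would lie below the other, both barriers taken in electronic energy above the reactant at its lowest located minimum at ωB97M-V/def2-TZVP//B3LYP-D3(BJ)/def2-SVP in the gas phase, came out 6.5 kcal/mol too large. In the calculation, the barrier in electronic energy above the reactant at its lowest located minimum at ωB97M-V/def2-TZVP//B3LYP-D3(BJ)/def2-SVP in the gas phase of the pentafluorophenyl member lies 4.0 kcal/mol above that of the 4-methoxyphenyl member.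

Now you can turn to the two transition states. One convention comes in here: bond orders are Wiberg bond orders in the IAO basis, at B3LYP-D3(BJ)/def2-SVP. The ring stands on C3, and C6 is its neighbour. The next bond to ask about is B8-C6. At that bond, B8-C6 at the transition state of the pentafluorophenyl member, 1.88 Å, is shorter than that bond at the transition state of the 4-methoxyphenyl member, 1.93 Å. And the bond to oxygen? The optimised structures show 1.57 Å for B8-O7 and 1.88 Å for B8-C6 at the transition state of the pentafluorophenyl member, beside 1.55 Å for B8-O7 and 1.93 Å for B8-C6 at the transition state of the 4-methoxyphenyl member. At the transition state of the pentafluorophenyl member, B8-C6 is less advanced than B8-O7. Set the two members side by side and the two members are about the same in the B8-O7 distance, the mean share of their change in bond order that the two forming and breaking bonds have made and the synchronicity, all at the transition state. Where on the path do these saddle points stand? The transition state is central in both members.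

And where does the step end? The reaction energy in electronic energy between the separate, relaxed molecules of the two sides at ωB97M-V/def2-TZVP//B3LYP-D3(BJ)/def2-SVP in the gas phase for the pentafluorophenyl member, -17.0 kcal/mol, is lower than that for the 4-methoxyphenyl member, -14.8 kcal/mol.

What of the level that supplied the geometries? There, the barrier in electronic energy above the reactant at its lowest located minimum at B3LYP-D3(BJ)/def2-SVP in the gas phase for the 4-methoxyphenyl member, 8.3 kcal/mol, is lower than that for the pentafluorophenyl member, 12.2 kcal/mol.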